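Let us start with what is on the board. We have two dienes, `[CH2:6]=[CH:2]/[CH:4]=[CH:7]/C` and `[CH2:6]=[CH:2]/[CH:4]=[CH:7]/Cl`, and each meets the same partner, `O=C1[CH:3]=[CH:8]C(=O)N1C1CC1`, a five-membered imide ring with a cyclopropyl group on its nitrogen. Reading along the diene, we pass C6, C2, C4 and C7, and the one thing we change is the group on C7: a methyl group in the methyl member, a chlorine atom in the chloro member. On the imide, the ring carbons C3 and C8 carry the double bond, and each is joined to a carbonyl carbon. Now we draw the arrows. C6-C3 forms and C7-C8 forms, and the reacting atoms make a ring of six atoms, exo in both members. C2-C4 rises to a double bond, and C6-C2, C4-C7 and C3-C8 drop to single bonds. The varied group stands directly on an atom that gains a bond.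

What would one expect from these drawings alone? The forecaster reasoned that the two carbonyl groups would pull electron density out of the C3-C8 bond, and that the barrier would hang mainly on how well the diene donates into it. The forecaster expected the methyl group to be a weak but clean donor that should raise the diene's filled frontier orbital. Chlorine should be two-faced, with lone pairs that would donate and an inductive pull that would lower the whole pi system. The forecaster concluded that chlorine would leave the diene a slightly poorer partner than methyl would. It expected the methyl member to have the lower barrier, and it judged the gap real but limited.

For the numbers, the level is ωB97M-V/def2-TZVP//B3LYP-D3(BJ)/def2-SVP in the gas phase and the energies are given in electronic energy, unless something else is named; a barrier is counted from the separated molecules. On the direction: the blind forecast that the methyl member would have the lower barrier holds: the barrier in electronic energy above the separated molecules at ωB97M-V/def2-TZVP//B3LYP-D3(BJ)/def2-SVP in the gas phase for the methyl member, 13.3 kcal/mol, is lower than that for the chloro member, 16.0 kcal/mol. The blind forecast of 1.5 kcal/mol for the gap by which the methyl member would lie below the other, both barriers taken in electronic energy above the separated molecules at ωB97M-V/def2-TZVP//B3LYP-D3(BJ)/def2-SVP in the gas phase, came out 1.2 kcal/mol too small, which counts as a hit. Going from the methyl group to chlorine on C7, the barrier in electronic energy above the separated molecules at ωB97M-V/def2-TZVP//B3LYP-D3(BJ)/def2-SVP in the gas phase of the chloro member lies 2.7 kcal/mol above that of the methyl member.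

Now let us look at each transition state. The group stands on C7. The bond to ask about is C7-C8, and then C6-C3 at the other end of the diene. In the optimised structures, C7-C8 at the transition state of the methyl member, 2.37 Å, is longer than C6-C3, 2.20 Å. Turning to chlorine, C6-C3 at the transition state of the chloro member, 2.20 Å, is shorter than C7-C8, 2.35 Å.

Next we want the bond orders, and the bond orders are of Wiberg's kind, in the IAO basis, at B3LYP-D3(BJ)/def2-SVP. Set side by side, the two members are about the same in the C6-C3 distance, the C7-C8 distance, the mean share of their change in bond order that the two forming bonds have made and the synchronicity, all at the transition state. As for the point on the path, the transition state is early in both members.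

Where does the step end? In the calculation, the reaction energy in electronic energy between the separate, relaxed molecules of the two sides at ωB97M-V/def2-TZVP//B3LYP-D3(BJ)/def2-SVP in the gas phase for the methyl member, -47.7 kcal/mol, and that for the chloro member, -48.4 kcal/mol, are about the same. We close with the barriers from the geometry optimisations themselves: the barrier in electronic energy above the separated molecules at B3LYP-D3(BJ)/def2-SVP in the gas phase for the methyl member, 5.9 kcal/mol, is lower than that for the chloro member, 8.8 kcal/mol.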